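`C[C:1]1=[C:9](Br)[C@H:10]2[C:5](=O)[O:6][C@@H:11]1[CH:7]=[CH:3]2`

A: Look first at the reacting atoms. C10 and C11 are bridgeheads, each with one hydrogen. C10 carries the carbonyl carbon C5, C11 carries the ring oxygen O6, and C5 is bonded to O6, so those two atoms form a bridge. C9, next to C10, bears the bromine. C1, next to C11, bears the methyl group.

B: And the step as drawn?

A: Here it is: `C[C:1]1=[C:9](Br)[C@H:10]2[C:5](=O)[O:6][C@@H:11]1[CH:7]=[CH:3]2>>O=[C:5]=[O:6].C[c:1]1[cH:11][cH:7][cH:3][cH:10][c:9]1Br`. C10-C5 and C11-O6 break, C5 and O6 leave as carbon dioxide, and the six ring carbons end up as a benzene ring with the methyl group and the bromine on neighbouring carbons.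

A: The step drawn here, read from left to right, is a retro-Diels-Alder loss of carbon dioxide from the bicyclic adduct of a 2-pyrone and an alkyne.

B: What would someone with only the structures have guessed?

A: The forecaster reasoned that the two bonds of the bridge would be traded for the new pi bonds of carbon dioxide and a benzene ring. The forecaster judged carbon dioxide a very stable fragment, so the step should run downhill. The forecaster expected C10 and C11 to flatten as the bonds stretch, and that should ease the climb. The bromine and the methyl group were expected to have slight influence on it.

B: Then fix the terms and give me the height.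

A: Unless something else is named, an energy here is an electronic energy at ωB97M-V/def2-TZVP on geometries from B3LYP-D3(BJ)/def2-SVP in the gas phase, and a barrier is counted from the reactant at its lowest located minimum. The calculation finds a 20.2 kcal/mol barrier in electronic energy above the reactant at its lowest located minimum at ωB97M-V/def2-TZVP//B3LYP-D3(BJ)/def2-SVP in the gas phase. On the height of the climb, the blind forecast of 30.0 kcal/mol for the barrier in electronic energy above the reactant at its lowest located minimum at ωB97M-V/def2-TZVP//B3LYP-D3(BJ)/def2-SVP in the gas phase came out 9.8 kcal/mol too high.

B: That is the bare electronic energy. What comes with zero-point energy?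

A: That kind of energy yields an 18.4 kcal/mol barrier in electronic energy with zero-point energy above the reactant at its lowest located minimum at ωB97M-V/def2-TZVP//B3LYP-D3(BJ)/def2-SVP in the gas phase.

B: And what is the enthalpy of activation, strictly?

A: It is the heat content of the saddle point minus that of the reactant, with zero-point and thermal energy included. Enthalpy comes to an 18.5 kcal/mol barrier in enthalpy above the reactant at its lowest located minimum at ωB97M-V/def2-TZVP//B3LYP-D3(BJ)/def2-SVP in the gas phase.

B: Now free energy.

A: The harmonic treatment gives an 18.0 kcal/mol barrier in free energy (harmonic, 1 atm) above the reactant at its lowest located minimum at ωB97M-V/def2-TZVP//B3LYP-D3(BJ)/def2-SVP in the gas phase. Treating the low modes after Grimme brings an 18.2 kcal/mol barrier in free energy (low modes after Grimme, 1 atm) above the reactant at its lowest located minimum at ωB97M-V/def2-TZVP//B3LYP-D3(BJ)/def2-SVP in the gas phase.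

B: And the standard state?

A: Harmonic modes at the molar state give an 18.0 kcal/mol barrier in free energy (harmonic, 1 M) above the reactant at its lowest located minimum at ωB97M-V/def2-TZVP//B3LYP-D3(BJ)/def2-SVP in the gas phase. The Grimme treatment there stands at an 18.2 kcal/mol barrier in free energy (low modes after Grimme, 1 M) above the reactant at its lowest located minimum at ωB97M-V/def2-TZVP//B3LYP-D3(BJ)/def2-SVP in the gas phase.

B: Where does the step lead?

A: The path ends with a -47.3 kcal/mol reaction energy in electronic energy between the minima at the two ends of the path at ωB97M-V/def2-TZVP//B3LYP-D3(BJ)/def2-SVP in the gas phase. The geometry method finds a -52.3 kcal/mol reaction energy in electronic energy between the minima at the two ends of the path at B3LYP-D3(BJ)/def2-SVP in the gas phase. The parted products show a -43.9 kcal/mol reaction energy in electronic energy between the separate, relaxed molecules of the two sides at ωB97M-V/def2-TZVP//B3LYP-D3(BJ)/def2-SVP in the gas phase. The blind forecast of -33.0 kcal/mol for the reaction energy in electronic energy between the separate, relaxed molecules of the two sides at ωB97M-V/def2-TZVP//B3LYP-D3(BJ)/def2-SVP in the gas phase came out 10.9 kcal/mol too high.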